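`C[C:3](=[C:4](N)N)[NH:1][CH2:8][OH:5]`

Five atoms carry the change in this step: O5, C8, N1, C3 and C4, and at the saddle point they form a ring of five atoms. In the reactant `C[C:3](=[C:4](N)N)[NH:1][CH2:8][OH:5]` the chain runs from the hydroxyl oxygen O5 through the methylene carbon C8 to the amine nitrogen N1, then to C3, which bears a methyl group and is drawn with a double bond to C4. C4 holds two amino groups. In the product `C/[C:3]([C:4](N)(N)[OH:5])=[NH+:1]/[CH2-:8]` the hydroxyl group stands on C4. The bond C8-O5 breaks and the bond C4-O5 forms, so the hydroxyl group passes from one end of the chain to the other. C4-C3 drops to a single bond, and N1-C3 rises to a double bond. As drawn, N1 then has a positive formal charge and C8, left with two hydrogen atoms, a negative one.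

All stationary points of the path, the saddle point and the minima on both sides of it, were optimised at B3LYP-D3(BJ)/def2-SVP in the gas phase. Each further level enters as a single point on those geometries. Two questions are open. How high is the barrier for moving the hydroxyl group across the chain? How does that number move when the level changes?

An energy needs a convention: barriers are counted from the minimum at the reactant end of the path; unless something else is named they are given in electronic energy, in the gas phase, at B3LYP-D3(BJ)/def2-SVP. According to the calculations, on the geometries optimised at B3LYP-D3(BJ)/def2-SVP, the saddle point's and those of the minima on both sides, the barrier in electronic energy above the minimum at the reactant end of the path in the gas phase comes to 69.5 kcal/mol at B3LYP-D3(BJ)/def2-SVP, 70.1 kcal/mol at B3LYP/def2-SVP, 73.5 kcal/mol at M06-2X/def2-TZVP and 69.3 kcal/mol at ωB97M-V/def2-TZVP.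

The energy between the two ends of the path is the next matter. For the geometry's own level the calculation gives a reaction energy in electronic energy between the minima at the two ends of the path at B3LYP-D3(BJ)/def2-SVP in the gas phase that comes to 29.6 kcal/mol. Next to it stands a reaction energy in electronic energy between the minima at the two ends of the path at B3LYP/def2-SVP//B3LYP-D3(BJ)/def2-SVP in the gas phase that comes to 30.0 kcal/mol. The third level gives a reaction energy in electronic energy between the minima at the two ends of the path at M06-2X/def2-TZVP//B3LYP-D3(BJ)/def2-SVP in the gas phase that comes to 32.7 kcal/mol. The fourth level gives a reaction energy in electronic energy between the minima at the two ends of the path at ωB97M-V/def2-TZVP//B3LYP-D3(BJ)/def2-SVP in the gas phase that comes to 33.3 kcal/mol.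

The shifts of the barrier against the geometry's own level come in the same order of levels. In the calculation, going from B3LYP-D3(BJ)/def2-SVP to B3LYP/def2-SVP//B3LYP-D3(BJ)/def2-SVP, in electronic energy in the gas phase, moves the barrier, counted from the minimum at the reactant end of the path, by 0.6 kcal/mol, which counts as about the same. For the next level, going from B3LYP-D3(BJ)/def2-SVP to M06-2X/def2-TZVP//B3LYP-D3(BJ)/def2-SVP, in electronic energy in the gas phase, raises the barrier, counted from the minimum at the reactant end of the path, by 3.9 kcal/mol. For the remaining level, going from B3LYP-D3(BJ)/def2-SVP to ωB97M-V/def2-TZVP//B3LYP-D3(BJ)/def2-SVP, in electronic energy in the gas phase, moves the barrier, counted from the minimum at the reactant end of the path, by 0.3 kcal/mol, which counts as about the same.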